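`[CH2:7]=[O+:4][O-:1].CC(=O)O[CH:6]=[C:8](C)C>>CC(=O)O[C@@H:6]1[CH2:7][O:4][O:1][C:8]1(C)C`

`[CH2:7]=[O+:4][O-:1].C[C:8](C)=[CH:6]C=O>>C[C:8]1(C)[O:1][O:4][CH2:7][C@@H:6]1C=O`

The pair shown is made of two reactions of a single class: from left to right as drawn, a 1,3-dipolar cycloaddition of a carbonyl oxide to an alkene each time.

The one change between the two reactions is the group on C6: the acetoxy member carries an acetoxy group there, the formyl member a formyl group. On the left-hand side of each reaction stand two separate molecules. One is the carbonyl oxide, common to both members, with C7 double-bonded to the central oxygen O4, which bears a positive charge, and with the end oxygen O1 bearing a negative charge. The other is the alkene, with a double bond C6-C8; C8 holds two methyl groups, and C6 holds one hydrogen and the varied group. On the right-hand side of each reaction stands one molecule, built on a five-membered ring with two neighbouring oxygen atoms. Two bonds form: C7-C6 and O1-C8. C7-O4 and C6-C8 each drop to a single bond, and the charges drawn on O4 and O1 are gone. On both sides of both reactions the varied group stands directly on C6, an atom whose bonds change. In the ring, C6 lies between C7 and C8. The acetoxy group is joined to C6 through its single-bonded oxygen, which separates its carbonyl carbon from C6; the formyl group is joined to C6 through its carbonyl carbon.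

Only the medium changes; the reaction energies stay electronic and at B3LYP-D3(BJ)/def2-SVP; in the solvent model no structure is relaxed again: reactants and products stand as optimised in the gas phase; both reaction energies are defined alike: the difference between the separate, relaxed molecules of the two sides, with the left-hand side subtracted; which member has the lower, that is the more negative, reaction energy is said only for differences above 1.0 kcal/mol.

The acetoxy member has a reaction energy of -69.1 kcal/mol in the gas phase, the formyl member one of -63.8 kcal/mol; the difference comes to 5.3 kcal/mol, and the lower value belongs to the acetoxy member.

In a conductor-like polarizable continuum model of acetonitrile, -64.4 kcal/mol is computed as the reaction energy of the acetoxy member, -59.4 kcal/mol as that of the formyl member; the acetoxy member's reaction energy is the lower of the two, by 5.0 kcal/mol.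

The difference, the formyl member's reaction energy less the acetoxy member's, is itself a reaction energy: that of a formal exchange, the formyl member's reaction run forwards and the acetoxy member's run backwards.

The shifts from the gas phase to the conductor-like model of acetonitrile are +4.7 kcal/mol (the acetoxy member) and +4.4 kcal/mol (the formyl member): the difference goes from +5.3 kcal/mol to +5.0 kcal/mol, a change of 0.3 kcal/mol.

The count for this class covers 196 pairs built from 175 reactions: 0.6 kcal/mol is the median size of a difference's change, 4.6 kcal/mol that of a reaction energy's shift; in eight pairs out of ten the change is 1.1 kcal/mol or less; 136 pairs can be ranked in the gas phase, and in the conductor-like model of acetonitrile the ranking is unchanged in 127, reversed in none and lost, as too close, in 9; this pair is part of that count.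

If a further pair from the class is to be judged, the difference in the gas phase is kept as the estimate in the conductor-like model of acetonitrile, with 1.1 kcal/mol either way covering eight cases out of ten; of the 136 ranked pairs the ranking survives in 127; the 0.6 kcal/mol of a difference compares with 4.6 kcal/mol for a reaction energy on its own: at least double; the counts compare one setting with the other and give no verdict on the continuum model.

In this pair the difference changes by 0.3 kcal/mol, within the rule's 1.1 kcal/mol; and the acetoxy member keeps the lower reaction energy from the gas phase to the conductor-like model of acetonitrile.

How often such an estimate holds was counted on some computed cases of the class; for further cases it may hold less often.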